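The bonds to be made and broken stand in `C1CC1[N+:6](=[CH2:1])[O-:2].C[C:3](C)=[N:7]CC#N>>C[C:3]1(C)[O:2][N:6](C2CC2)[CH2:1][N:7]1CC#N`: C1-N7 and O2-C3 are the new bonds. C1-N6 drops to a single bond. N7-C3 drops to a single bond. No drawn bond breaks outright. On the left, N6 carries the positive charge and the cyclopropyl group, and O2 carries the negative charge; C3 bears two methyl groups, and N7 bears the cyanomethyl group. On the right, C3, O2, N6, C1 and N7 make up the five-membered ring of the product.

As drawn, from left to right, this step is a 1,3-dipolar cycloaddition of a nitrone to an imine.

The saddle point and the minima on both sides were optimised at B3LYP-D3(BJ)/def2-SVP, and each other level in this account is a single point on those geometries. At the saddle point the reacting atoms form a ring of five atoms, and the transition state is exo.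

Two questions stay open. How high is the barrier at the level of the geometries, and what does the reaction energy come to? And how far do these two numbers differ at each other level?

Unless something else is named, an energy here is an electronic energy at B3LYP-D3(BJ)/def2-SVP in the gas phase and a barrier is counted from the separated molecules. The calculation places the saddle point at a 12.7 kcal/mol barrier in electronic energy above the separated molecules at B3LYP-D3(BJ)/def2-SVP in the gas phase. For the step as a whole, from left to right, it has a reaction energy that comes to -24.0 kcal/mol in electronic energy between the separate, relaxed molecules of the two sides at B3LYP-D3(BJ)/def2-SVP in the gas phase.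

What does the dispersion term contribute to that barrier? At B3LYP-D3(BJ)/def2-SVP, in electronic energy, the D3(BJ) dispersion term lowers the barrier, counted from the separated molecules, by 9.2 kcal/mol.

The first single point uses B3LYP/6-31G(d). Its saddle point comes out at a 22.0 kcal/mol barrier in electronic energy above the separated molecules at B3LYP/6-31G(d)//B3LYP-D3(BJ)/def2-SVP in the gas phase. For the step as a whole it has a reaction energy that comes to -15.7 kcal/mol in electronic energy between the separate, relaxed molecules of the two sides at B3LYP/6-31G(d)//B3LYP-D3(BJ)/def2-SVP in the gas phase. Set beside the geometries' own level, from B3LYP-D3(BJ)/def2-SVP to B3LYP/6-31G(d)//B3LYP-D3(BJ)/def2-SVP the barrier, counted from the separated molecules, rises by 9.3 kcal/mol; both barriers are in electronic energy in the gas phase.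

The second single point changes the basis set and uses B3LYP/def2-SVP. Its saddle point comes out at a 21.9 kcal/mol barrier in electronic energy above the separated molecules at B3LYP/def2-SVP//B3LYP-D3(BJ)/def2-SVP in the gas phase. The step as a whole there brings a reaction energy that comes to -16.1 kcal/mol in electronic energy between the separate, relaxed molecules of the two sides at B3LYP/def2-SVP//B3LYP-D3(BJ)/def2-SVP in the gas phase.

The third single point turns to M06-2X/6-31G(d). Here the saddle point stands at a 13.1 kcal/mol barrier in electronic energy above the separated molecules at M06-2X/6-31G(d)//B3LYP-D3(BJ)/def2-SVP in the gas phase. The step as a whole brings a reaction energy that comes to -32.6 kcal/mol in electronic energy between the separate, relaxed molecules of the two sides at M06-2X/6-31G(d)//B3LYP-D3(BJ)/def2-SVP in the gas phase. What separates this number from the one at the geometries' own level? From B3LYP-D3(BJ)/def2-SVP to M06-2X/6-31G(d)//B3LYP-D3(BJ)/def2-SVP the barrier, counted from the separated molecules, moves by 0.4 kcal/mol: the two values count as about the same; both barriers are in electronic energy in the gas phase.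

The fourth single point keeps that method and takes M06-2X/def2-TZVP. Its saddle point comes out at a 17.2 kcal/mol barrier in electronic energy above the separated molecules at M06-2X/def2-TZVP//B3LYP-D3(BJ)/def2-SVP in the gas phase. For the step as a whole it has a reaction energy that comes to -25.7 kcal/mol in electronic energy between the separate, relaxed molecules of the two sides at M06-2X/def2-TZVP//B3LYP-D3(BJ)/def2-SVP in the gas phase. The last comparison concerns the barrier alone: from B3LYP-D3(BJ)/def2-SVP to M06-2X/def2-TZVP//B3LYP-D3(BJ)/def2-SVP the barrier, counted from the separated molecules, rises by 4.5 kcal/mol; both barriers are in electronic energy in the gas phase.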